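How high is the barrier for this step, and what does its transition state look like: `C[C@@H:8]1[C:5](c2ccoc2)=[CH:6][CH2:3][S:4]1(=O)=O>>C/[CH:8]=[C:5](\c1ccoc1)[CH:6]=[CH2:3].O=[S:4]=O`?

Let us start where the forecaster started, with the structures alone. The forecaster pictured C3-S4 and C8-S4 breaking in a single event, with the ring double bond shifting to give a conjugated diene. As drawn, from left to right, this step is a cheletropic loss of sulfur dioxide from a 3-sulfolene to a diene. Now read the drawing slowly with me. The ring has five atoms, and S4 carries two oxygens and is bonded to C3 and C8. The methyl group stands on C8, the furan ring stands on C5, and the ring double bond lies between C5 and C6. On the product side, S4 has left with its two oxygens as a small molecule of its own, and the diene is drawn with double bonds between C8 and C5 and between C6 and C3.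

Next comes the height of the barrier, and here you should follow the forecaster's steps. The forecaster reasoned that the furan ring would conjugate with the emerging diene and lower the transition state somewhat. It thought that the methyl group would weaken C8-S4 slightly. It also reasoned that releasing a small stable gas would help the reaction along. The forecaster concluded with one figure for the free-energy barrier.

Then there is the shape of the transition state. Both carbon-sulfur bonds should stretch on the way there. The forecaster reasoned that C8-S4 should be longer than C3-S4 since the methyl group would better support developing positive or radical character at C8. It assigned each bond a length of its own. The forecaster judged that the transition state should sit roughly midway along the path.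

Now let us turn to the calculation, taking one question at a time. Barriers are counted from the reactant at its lowest located minimum; unless something else is named they are given in free energy (low modes after Grimme, 1 M), in the gas phase, at ωB97M-V/def2-TZVP//B3LYP-D3(BJ)/def2-SVP. The balance of the step comes to a 4.5 kcal/mol reaction energy in free energy (low modes after Grimme, 1 M) between the separate, relaxed molecules of the two sides at ωB97M-V/def2-TZVP//B3LYP-D3(BJ)/def2-SVP in the gas phase. For the climb, the calculation gives a 32.1 kcal/mol barrier in free energy (low modes after Grimme, 1 M) above the reactant at its lowest located minimum at ωB97M-V/def2-TZVP//B3LYP-D3(BJ)/def2-SVP in the gas phase. The blind forecast of 32.0 kcal/mol for the barrier in free energy (low modes after Grimme, 1 M) above the reactant at its lowest located minimum at ωB97M-V/def2-TZVP//B3LYP-D3(BJ)/def2-SVP in the gas phase was 0.1 kcal/mol too low, which counts as a hit.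

Look at the bond to the methyl-bearing carbon now. The path has C8-S4 measuring 1.85 Å at the reactant end of the path, then C8-S4 measuring 2.16 Å at the transition state. The forecast of 2.45 Å for C8-S4 was 0.29 Å too long.

For the bond to the methylene end, the path has C3-S4 measuring 1.84 Å at the reactant end of the path, then C3-S4 measuring 2.42 Å at the transition state. The forecast of 2.30 Å for C3-S4 was 0.12 Å too short, which counts as a hit. But the guess that C8-S4 would be longer than C3-S4 at the transition state does not hold.

Lengths are one measure, and electrons give us another. The bond orders are of Wiberg's kind, in the IAO basis and the charges are IAO charges, at B3LYP-D3(BJ)/def2-SVP. On the sulfur atom, the path has S4 with a charge of 1.90 e at the reactant end of the path, then S4 with a charge of 1.52 e at the transition state. The saddle point shows a C8-S4 bond order of 0.43 and a C3-S4 bond order of 0.29. Within the carbon chain it shows a C8-C5 bond order of 1.25, a C6-C3 bond order of 1.44 and a C5-C6 bond order of 1.42. Put on a common scale, C8-S4 stands at 44% of its change in bond order. Likewise, C3-S4 stands at 61% of its change in bond order. At the transition state, C3-S4 is further along than C8-S4. On average the two breaking bonds stand at 53% of their change in bond order at the transition state. The blind forecast that the transition state would be central holds: the transition state is central.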